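`CO/[CH:3]=[CH:9]/[CH:6]=[CH2:4].C[C:5](c1ccccc1)=[S:2]>>CO[C@H:3]1[CH:9]=[CH:6][CH2:4][C@:5](C)(c2ccccc2)[S:2]1`

`CO/[CH:3]=[CH:9]/[CH:6]=[CH2:4].C[C:5](C1CC1)=[S:2]>>CO[C@@H:3]1[CH:9]=[CH:6][CH2:4][C@@:5](C)(C2CC2)[S:2]1`

Each of the two reactions drawn here, read from left to right, is a hetero-Diels-Alder reaction of a diene with a thiocarbonyl compound.

One group separates the two drawings: the phenyl member has a phenyl ring on C5, and the cyclopropyl member has a cyclopropyl ring on that same atom. C5 is the thiocarbonyl carbon and one of the reacting atoms, and it gains a bond, so the changed group sits directly on an atom that gains a bond. Everything else is shared by the two members.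

The diene is a four-carbon chain with double bonds at C3 and C9 and at C6 and C4. A methoxy group sits on C3, at one end of the chain, and C4 at the other end is a bare methylene. The partner is a thioketone: C5 is double-bonded to the sulfur S2 and also bears a methyl group beside the changed ring.

Two bonds form. C4-C5 forms between the methylene end of the diene and the thiocarbonyl carbon, and C3-S2 forms between the methoxy-bearing carbon and the sulfur. C5-S2 drops to a single bond, as do C4-C6 and C9-C3, while C6-C9 rises to a double bond.

Each product is a ring of six atoms, one sulfur and five carbons, with S2 flanked by C3 and C5. In that ring, C3 bears the methoxy group and C5 bears the methyl group and the phenyl or cyclopropyl ring.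

Either member's barrier starts from the separated molecules; the barriers are given in electronic energy, all of them at B3LYP-D3(BJ)/def2-SVP; a gap is called only where it is larger than 1.0 kcal/mol; each structure is the one optimised in the gas phase, with the solvent model added by a single-point calculation.

In the gas phase the calculation gives 6.0 kcal/mol for the phenyl member and 7.1 kcal/mol for the cyclopropyl member, a gap of 1.1 kcal/mol with the phenyl member as the lower.

In a conductor-like polarizable continuum model of acetonitrile, the phenyl member has a barrier of 6.1 kcal/mol and the cyclopropyl member one of 7.8 kcal/mol; between the two lies a gap of 1.7 kcal/mol, the phenyl member being the lower.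

From the gas phase to the conductor-like model of acetonitrile the phenyl member's barrier moves by +0.1 kcal/mol and the cyclopropyl member's by +0.7 kcal/mol: the gap (the cyclopropyl member's barrier less the phenyl member's) goes from +1.1 kcal/mol to +1.7 kcal/mol and so moves by 0.6 kcal/mol.

Among 80 counted pairs that 107 reactions of the class form, a single barrier moves by a median of 0.8 kcal/mol, the gap of a pair by a median of 0.4 kcal/mol, signs left aside; eight of ten gaps stay within 0.7 kcal/mol; the order that is called in the gas phase, in 57 pairs, stands in the conductor-like model of acetonitrile in 55, is turned round in none and is too close to call in 2; this pair is one of those counted.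

Turning to a further pair of the class, carry the gap over from the gas phase to the conductor-like model of acetonitrile unchanged and allow 0.7 kcal/mol, which covers eight cases of ten; the barriers themselves move at least twice as far: 0.8 kcal/mol in the median against 0.4 kcal/mol; none of these numbers says how accurate the continuum model is.

The gap of this pair moves by 0.6 kcal/mol, which lies within the 0.7 kcal/mol that covers eight cases of ten; the pair's order holds: the phenyl member has the lower barrier in the gas phase and in the conductor-like model of acetonitrile.

How often such an estimate holds was counted on some computed cases of the class; for further cases it may hold less often.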